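Which bonds have to be made and which broken here, and between which labelled atoms? Here is the reaction as drawn: `CC(C)O[C:5](=[O:9])[CH:2]=[C:7]=[O:1].C[C:6](CC(F)F)=[O:3]>>CC(C)O[C:5]1=[CH:2][C:7](=[O:1])[O:3][C@:6](C)(CC(F)F)[O:9]1`. The step drawn here, read from left to right, is a [4+2] cycloaddition of an alpha-oxoketene with a carbonyl compound to a 1,3-dioxin-4-one.

Two bonds form, O9-C6 and C7-O3, and you can read both off the labels. What is broken, then? No pair of bonded atoms on the left comes apart on the right. Instead, C6-O3 drops to a single bond, O9-C5 drops to a single bond and C2-C7 drops to a single bond, while C5-C2 rises to a double bond.

What are the two molecules on the left? One is an ester: C5 carries an isopropoxy group and the carbonyl oxygen O9, and it is bonded to C2, a carbon with one hydrogen. C2 is doubly bonded to the ketene carbon C7, which is doubly bonded to O1. The other is a ketone: C6 carries O3 as its carbonyl oxygen, a methyl group and a methylene that leads to a carbon with two fluorine atoms and one hydrogen.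

The product is one molecule with a six-membered ring. Going round it, you meet C5, C2, C7, O3, C6 and O9. What sits at C6 now? The ring oxygens O3 and O9, the methyl group and the difluoroethyl chain, and the drawing gives this carbon a defined configuration. Across the ring, C5 carries the isopropoxy group, and C7 carries O1 as a carbonyl oxygen.

Only the level of the energy changes: the geometries are those of B3LYP-D3(BJ)/def2-SVP; by reaction energy is meant the difference between the separate, relaxed molecules of the two sides; all energies are electronic energies in the gas phase. From M06-2X/def2-TZVP to ωB97M-V/def2-TZVP this step's reaction energy goes from -17.8 kcal/mol to -16.8 kcal/mol; that is a shift of +1.0 kcal/mol. In this class, with 473 steps counted, the same change of level shifts the reaction energy by +1.9 kcal/mol in the median, by +1.2 kcal/mol to +2.5 kcal/mol in eight of ten; among those counted, this step lies under that span. With a further step of this class in hand, the reaction energy at ωB97M-V/def2-TZVP is estimated as the one at M06-2X/def2-TZVP plus 1.9 kcal/mol, with a margin of 0.7 kcal/mol, as far as that span reaches from the median; such a margin covers the move from one level to the other and says nothing of the error left at the second. On this step: -17.8 kcal/mol plus 1.9 kcal/mol gives -15.9 kcal/mol, where ωB97M-V/def2-TZVP gives -16.8 kcal/mol; the difference, 0.9 kcal/mol, is outside the margin.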